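In which ring of atoms do the bonds change? In `C[CH:6](N)[NH:3][CH:4]=[O:7]>>[H]/[N:3]=[CH:4]/[O:7][CH:6](C)N`, the reacting atoms C6, N3, C4 and O7 form a ring of four atoms at the saddle point.

The steps of one class all share one pattern of changing bonds between the same elements; in this step a carbon-oxygen bond forms, a carbon-nitrogen bond breaks, a carbon-nitrogen single bond becomes a double bond and a carbon-oxygen double bond becomes a single bond; the members are steps that start from one molecule, taken from two public data sets and computed anew.

Membership goes by the changing bonds and by which of them share an atom, not by what else the molecule bears; the largest member has 10 non-hydrogen atoms.

What does the starting molecule hold at these atoms? It is a neutral, open-chain formamide with a substituted carbon on its nitrogen. C6 bears a methyl group, an amino group and one hydrogen, and its fourth bond goes to N3, which makes four different groups on that carbon. N3 bears one hydrogen and links C6 to C4. C4 is the formyl carbon, with one hydrogen and a double bond to O7, and O7 has no other partner. The molecule holds two nitrogens: N3 is a reacting atom, and the amino nitrogen on C6 is not.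

Which bonds change? C6-O7 forms and C6-N3 breaks. N3-C4 rises to a double bond, and C4-O7 drops to a single bond. The substituted carbon C6, with its methyl and amino groups, passes from N3 to O7 of the same formamide unit.

What is new in the product? It is again neutral and open-chain, and it now holds a carbon-nitrogen double bond. N3 bears one hydrogen and has C4 as its only other partner, while O7 links C4 to C6.

Measured from the minimum at the reactant end of the path, the two barriers share one level, B3LYP-D3(BJ)/def2-SVP, which also gave geometries and harmonic frequencies; the gas counts as ideal, 1 atm, 298.15 K; in this class one molecule passes through the saddle point.

A Gibbs free energy of activation adds to the electronic barrier the changes in zero-point energy, thermal enthalpy and, times minus the temperature, entropy.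

This step's barrier is 48.7 kcal/mol in electronic energy and 45.4 kcal/mol in free energy: a correction of -3.3 kcal/mol.

-1.0 kcal/mol is the entropy term by itself: translation and nearly all rotation of the single molecule carry through to the saddle point unchanged.

The class is counted over 111 steps: their median correction is -2.3 kcal/mol, and four in five of them fall between -3.1 kcal/mol and -1.1 kcal/mol; the step told here lies under that range.

On a further step of the class take 2.3 kcal/mol off the electronic barrier and keep a margin of 1.2 kcal/mol: that held in at least four of five counted steps.

Tried on this step: 48.7 kcal/mol with 2.3 kcal/mol taken off comes to 46.4 kcal/mol; the calculation gives 45.4 kcal/mol: 1.0 kcal/mol off, inside the margin; the margin is the greater distance from the median to an end of the range, so a step past the end nearer the median may still fall inside it.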